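`CC(=O)[C:8](=[CH2:9])[CH2:6][O:7][C:2]#[N:4]`

Start with the drawing. C8 carries an acetyl group and sits in the middle of a three-carbon unit: on one side the methylene end C9, double-bonded to C8, and on the other the methylene C6, single-bonded to C8 and joined to O7. O7 carries C2, and C2 is triple-bonded to N4, so the chain ends in a cyanate group. The reaction as drawn: `CC(=O)[C:8](=[CH2:9])[CH2:6][O:7][C:2]#[N:4]>>CC(=O)[C:8]([CH2:9][N:4]=[C:2]=[O:7])=[CH2:6]`.

As drawn, from left to right, this step is a [3,3]-sigmatropic rearrangement of an allylic cyanate or thiocyanate to an isocyanate or isothiocyanate.

N4-C9 forms and O7-C6 breaks. Reading the two sides of the drawing, C8-C9 drops to a single bond, C6-C8 rises to a double bond, C2-O7 rises to a double bond, and N4-C2 goes from triple to double.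

The forecaster reasoned that every bond change would be coupled through one cyclic array, so that no intermediate should appear and the path should run in one stage. The forecaster judged that the cumulated isocyanate would be markedly more stable than the cyanate. A clearly exothermic step should then place its transition state early, closer to the reactant geometry. The forecaster expected O7-C6 to change ahead of N4-C9. The leaving oxygen should gain stability as its bond loosens, and the cyanate nitrogen should be a weak nucleophile. That would make for a loose transition state with O7-C6 stretched, and N4-C9 would still be long. The forecaster expected a facile shift at mild temperature, and it guessed a figure for the electronic barrier.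

Now the path. Energies are given in electronic energy at B3LYP-D3(BJ)/def2-SVP in the gas phase, unless something else is named, and a barrier is counted from the minimum at the reactant end of the path. By bond order is meant the Wiberg bond order in the IAO basis, by charge the IAO charge. Two labels to watch: O7-C6 and N4-C9. At 26% of the stretch of the path in which the bonds change the electronic energy at B3LYP-D3(BJ)/def2-SVP in the gas phase is 14.6 kcal/mol above the minimum at the reactant end of the path, with N4-C9 at 2.42 Å (bond order 0.14), O7-C6 at 1.87 Å (0.50).

Where does the transition state lie? The transition state lies at 34% of the stretch of the path in which the bonds change. The blind forecast that the transition state would be early holds: the two forming and breaking bonds have made 39% of their change in bond order at the transition state, on average: by that measure (under 40% early, over 60% late) it is early; where it lies on the way, in per cent of the stretch, is another measure.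

How high is the saddle? The calculation gives an 18.8 kcal/mol barrier in electronic energy above the minimum at the reactant end of the path at ωB97M-V/def2-TZVP//B3LYP-D3(BJ)/def2-SVP in the gas phase. For the path itself it comes to a 15.3 kcal/mol barrier in electronic energy above the minimum at the reactant end of the path at B3LYP-D3(BJ)/def2-SVP in the gas phase. The blind forecast of 22.0 kcal/mol for the barrier in electronic energy above the minimum at the reactant end of the path at B3LYP-D3(BJ)/def2-SVP in the gas phase lies 6.7 kcal/mol over the calculated value.

Do the two bonds change together or one after the other? The blind forecast that O7-C6 would change before N4-C9 along the path holds: along the path N4-C9 lags behind O7-C6. O7-C6 is half changed at 31% of the stretch of the path in which the bonds change, and N4-C9 is half changed at 58% of that stretch.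

And how many stages does the change take? The blind forecast that the path would run in one stage holds: along the path the bonds change in one stage.

Back to O7-C6 and N4-C9. At 51% of the stretch of the path in which the bonds change the electronic energy at B3LYP-D3(BJ)/def2-SVP in the gas phase is 12.5 kcal/mol above the minimum at the reactant end of the path, with N4-C9 at 2.11 Å (bond order 0.40), O7-C6 at 2.18 Å (0.20).

At 51% of that stretch the path is not yet at its end: the energy there lies 41.9 kcal/mol above the minimum at the product end of the path. The step comes out with a reaction energy of -29.4 kcal/mol in electronic energy between the minima at the two ends of the path at B3LYP-D3(BJ)/def2-SVP in the gas phase.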